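In `CC(=O)N(C)[CH:7]=[CH2:8].FC(F)(F)[C:4](=[O:1])[O:3][OH:9]>>CC(=O)N(C)[C@@H:7]1[CH2:8][O:9]1.FC(F)(F)[C:4]([OH:1])=[O:3]`, the alkene carbon C7 carries a nitrogen that bears a methyl and an acetyl group, and C8 is a methylene end. On the other partner, the peroxide oxygen O9 holds H9 and is joined through O3 to C4, which carries O1 and a trifluoromethyl group. The step drawn here, read from left to right, is an epoxidation of an alkene by a peracid (the Prilezhaev reaction).

The drawing states which bonds change. C8-O9 and C7-O9 form, H9-O1 forms, and O9-H9 and O9-O3 break. C8-C7 drops to a single bond, as does C4-O1, while O3-C4 rises to a double bond. The product holds a three-membered ring of C7, C8 and O9. How high is the barrier to this step, and how far does that number differ from one level to another?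

The saddle point and the minima on both sides were optimised at B3LYP-D3(BJ)/def2-SVP, and each of the other levels below is a single point on those geometries. Here the level is B3LYP-D3(BJ)/def2-SVP in the gas phase, energies are told in electronic energy and a barrier is measured from the separated molecules, save where something else is named. For the saddle point itself, the calculation gives a barrier of 3.2 kcal/mol at B3LYP-D3(BJ)/def2-SVP in the gas phase, in electronic energy, above the separated molecules. A single point that changes the basis set returns a barrier of 4.1 kcal/mol at B3LYP-D3(BJ)/def2-TZVP//B3LYP-D3(BJ)/def2-SVP in the gas phase, in electronic energy, above the separated molecules. With the basis set of the optimisation retained, one further single point returns a barrier of 7.1 kcal/mol at PBE0-D3(BJ)/def2-SVP//B3LYP-D3(BJ)/def2-SVP in the gas phase, in electronic energy, above the separated molecules. A second on that basis set yields a barrier of 12.5 kcal/mol at ωB97X-D/def2-SVP//B3LYP-D3(BJ)/def2-SVP in the gas phase, in electronic energy, above the separated molecules. The remaining single point, which changes functional and basis set in one calculation, yields a barrier of 14.9 kcal/mol at M06-2X/6-31G(d)//B3LYP-D3(BJ)/def2-SVP in the gas phase, in electronic energy, above the separated molecules.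

How do the two sides of the drawn equation compare in energy? The optimised structures give a reaction energy of -46.5 kcal/mol at B3LYP-D3(BJ)/def2-SVP in the gas phase, in electronic energy, between the separate, relaxed molecules of the two sides. The single point with the changed basis set returns a reaction energy of -44.0 kcal/mol at B3LYP-D3(BJ)/def2-TZVP//B3LYP-D3(BJ)/def2-SVP in the gas phase, in electronic energy, between the separate, relaxed molecules of the two sides. The next two single points return a reaction energy of -51.8 kcal/mol at PBE0-D3(BJ)/def2-SVP//B3LYP-D3(BJ)/def2-SVP in the gas phase, in electronic energy, between the separate, relaxed molecules of the two sides and a reaction energy of -53.1 kcal/mol at ωB97X-D/def2-SVP//B3LYP-D3(BJ)/def2-SVP in the gas phase, in electronic energy, between the separate, relaxed molecules of the two sides. The remaining one yields a reaction energy of -52.7 kcal/mol at M06-2X/6-31G(d)//B3LYP-D3(BJ)/def2-SVP in the gas phase, in electronic energy, between the separate, relaxed molecules of the two sides.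

How large is each shift of the barrier against the level of the optimisation? Take the change of basis set alone. In electronic energy in the gas phase, the change from B3LYP-D3(BJ)/def2-SVP to B3LYP-D3(BJ)/def2-TZVP//B3LYP-D3(BJ)/def2-SVP moves the barrier, counted from the separated molecules, by 0.9 kcal/mol: the two values count as about the same. Now take a change of functional on the basis set of the optimisation. In electronic energy in the gas phase, the change from B3LYP-D3(BJ)/def2-SVP to PBE0-D3(BJ)/def2-SVP//B3LYP-D3(BJ)/def2-SVP raises the barrier, counted from the separated molecules, by 3.9 kcal/mol. The second such change comes next. In electronic energy in the gas phase, the change from B3LYP-D3(BJ)/def2-SVP to ωB97X-D/def2-SVP//B3LYP-D3(BJ)/def2-SVP raises the barrier, counted from the separated molecules, by 9.3 kcal/mol. There remains the single point in which functional and basis set both differ. In electronic energy in the gas phase, the change from B3LYP-D3(BJ)/def2-SVP to M06-2X/6-31G(d)//B3LYP-D3(BJ)/def2-SVP raises the barrier, counted from the separated molecules, by 11.7 kcal/mol.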